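Which bonds have to be made and broken in `C[C@@H]1[N:2](C=O)[CH2:7]1>>C[C@@H]1[NH+:2](C=O)[CH-:7]1`?

The N2-H7 bond has to be made and the C7-H7 bond has to be broken. Sorted by what happens to the bonds, this step stands with steps that start from one molecule, from two public data sets, recomputed alike, in which likewise a hydrogen-nitrogen bond forms and a carbon-hydrogen bond breaks. Membership goes by the changing bonds and by which of them share an atom, not by what else the molecule bears; the largest member has 9 non-hydrogen atoms.

The reactant `C[C@H]1[CH2:7][N:2]1C=O` is a saturated three-membered ring of N2, C7 and one further carbon. That further carbon carries a methyl group and one hydrogen, and it is a stereocentre, drawn with a defined configuration. C7 is a methylene carbon, and H7 is one of its two hydrogens. N2 bears no hydrogen in the reactant: its three bonds go to the two ring carbons and to a formyl group, whose carbon holds a double bond to oxygen and one hydrogen. The reactant is drawn neutral, with no formal charge on any atom. H7 is the one atom that changes partner, and its new partner, N2, is the ring neighbour of C7. At the saddle point the reacting atoms N2, C7 and H7 form a ring of three atoms. In the product `C[C@H]1[CH-:7][NH+:2]1C=O`, N2 now bears the former H7 and a formal positive charge, while C7 now bears a single hydrogen and a formal negative charge.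

Electronic energies in the gas phase, barriers from the minimum at the reactant end of the path; both levels on geometries from B3LYP-D3(BJ)/def2-SVP. At M06-2X/def2-TZVP this step's barrier is 72.0 kcal/mol, at ωB97M-V/def2-TZVP 69.8 kcal/mol: a move by -2.2 kcal/mol. The 223 steps of its class computed alike show -1.2 kcal/mol in the median for that change, eight of ten between -2.5 kcal/mol and 0.0 kcal/mol: this step lies inside that span. The class's median move, -1.2 kcal/mol, is smaller than the allowance, so it is the allowance that counts; take the barrier at M06-2X/def2-TZVP of a next step computed alike and add the median of its class; the barrier at ωB97M-V/def2-TZVP should lie within 1.3 kcal/mol of that: the sum lay that near in eight of ten or more of the steps counted. Left as it stands, this step's 72.0 kcal/mol at M06-2X/def2-TZVP lies 2.2 kcal/mol from its barrier at ωB97M-V/def2-TZVP; the sum with the median, 70.8 kcal/mol, is 1.0 kcal/mol off, within the allowance. The 223 steps counted include this step.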